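Note to self: read the structures before touching any energy. The step as drawn is `N#CC[C:9](CC#N)=[S+:8][O-:3].FC(F)(F)OC[C:1]#[CH:6]>>N#CC[C:9]1(CC#N)[S:8][O:3][CH:6]=[C:1]1COC(F)(F)F`. On the left, C9 carries two cyanomethyl groups and is drawn double to S8. S8 has a formal plus charge, and O3, bonded to S8, has a formal minus charge. The other molecule is a terminal alkyne: C6 bears a hydrogen, and C1 bears a methylene group, which carries a trifluoromethoxy group.

Two bonds form: C9-C1 and O3-C6. The two ends of the chain C9, S8, O3 each meet one alkyne carbon, so a ring closes. In the product as drawn, that ring has five atoms: C9, S8, O3, C6 and C1. C9-S8 drops to a single bond, and C1-C6 is drawn double in the product. The step drawn here, read from left to right, is a 1,3-dipolar cycloaddition of a sulfine (a thiocarbonyl oxide) to an alkyne. At the saddle point, the reacting atoms form a ring of five atoms.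

The saddle point and the minima on both sides were optimised at B3LYP-D3(BJ)/def2-SVP in gas phase, and every other level here is a single point on those geometries. How high is the barrier to bringing C9 onto C1 and O3 onto C6? How far does that number differ from level to level? And what about the reaction energy? What follows is electronic energy at B3LYP-D3(BJ)/def2-SVP in the gas phase, with each barrier counted from the separated molecules, wherever nothing else is named.

Shifts first, starting with the levels that share the basis set of the geometry. For the first of these, with B3LYP-D3(BJ)/def2-SVP as the reference, B3LYP/def2-SVP//B3LYP-D3(BJ)/def2-SVP gives a barrier, counted from the separated molecules, that is 10.9 kcal/mol higher, in electronic energy in the gas phase. Next in this group, from B3LYP-D3(BJ)/def2-SVP to PBE0-D3(BJ)/def2-SVP//B3LYP-D3(BJ)/def2-SVP the barrier, counted from the separated molecules, moves by 0.0 kcal/mol: the two values count as about the same; both barriers are in electronic energy in the gas phase. For the third, with B3LYP-D3(BJ)/def2-SVP as the reference, ωB97X-D/def2-SVP//B3LYP-D3(BJ)/def2-SVP gives a barrier, counted from the separated molecules, that is 5.2 kcal/mol higher, in electronic energy in the gas phase.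

Now the two single points on the other basis set. The first keeps the functional of the last entry: with B3LYP-D3(BJ)/def2-SVP as the reference, ωB97X-D/def2-TZVP//B3LYP-D3(BJ)/def2-SVP gives a barrier, counted from the separated molecules, that is 15.0 kcal/mol higher, in electronic energy in the gas phase. For the remaining one, with B3LYP-D3(BJ)/def2-SVP as the reference, M06-2X/def2-TZVP//B3LYP-D3(BJ)/def2-SVP gives a barrier, counted from the separated molecules, that is 12.8 kcal/mol higher, in electronic energy in the gas phase.

Now the barriers themselves, in the same order, opening with the geometry's own level. The calculation gives a barrier that comes to 9.4 kcal/mol in electronic energy above the separated molecules at B3LYP-D3(BJ)/def2-SVP in the gas phase. The first single point has a barrier that comes to 20.3 kcal/mol in electronic energy above the separated molecules at B3LYP/def2-SVP//B3LYP-D3(BJ)/def2-SVP in the gas phase. The second has a barrier that comes to 9.4 kcal/mol in electronic energy above the separated molecules at PBE0-D3(BJ)/def2-SVP//B3LYP-D3(BJ)/def2-SVP in the gas phase. The third comes out with a barrier that comes to 14.6 kcal/mol in electronic energy above the separated molecules at ωB97X-D/def2-SVP//B3LYP-D3(BJ)/def2-SVP in the gas phase. On the other basis set, the first entry is a barrier that comes to 24.4 kcal/mol in electronic energy above the separated molecules at ωB97X-D/def2-TZVP//B3LYP-D3(BJ)/def2-SVP in the gas phase. The remaining entry is a barrier that comes to 22.2 kcal/mol in electronic energy above the separated molecules at M06-2X/def2-TZVP//B3LYP-D3(BJ)/def2-SVP in the gas phase.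

Now the reaction energies for going from the two molecules to the ring, in the same order again. The geometry's own level has a -69.0 kcal/mol reaction energy in electronic energy between the separate, relaxed molecules of the two sides at B3LYP-D3(BJ)/def2-SVP in the gas phase. The first single point has a -58.6 kcal/mol reaction energy in electronic energy between the separate, relaxed molecules of the two sides at B3LYP/def2-SVP//B3LYP-D3(BJ)/def2-SVP in the gas phase. The second has a -75.7 kcal/mol reaction energy in electronic energy between the separate, relaxed molecules of the two sides at PBE0-D3(BJ)/def2-SVP//B3LYP-D3(BJ)/def2-SVP in the gas phase. The third comes out with a -73.1 kcal/mol reaction energy in electronic energy between the separate, relaxed molecules of the two sides at ωB97X-D/def2-SVP//B3LYP-D3(BJ)/def2-SVP in the gas phase. On the other basis set, the first entry is a -53.9 kcal/mol reaction energy in electronic energy between the separate, relaxed molecules of the two sides at ωB97X-D/def2-TZVP//B3LYP-D3(BJ)/def2-SVP in the gas phase. The remaining entry is a -55.4 kcal/mol reaction energy in electronic energy between the separate, relaxed molecules of the two sides at M06-2X/def2-TZVP//B3LYP-D3(BJ)/def2-SVP in the gas phase.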